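The bonds to be made and broken can be read from `C[C:4](=O)[C@:2]1(C)[CH:6]=[CH:9][C:5](C)=[CH:3]1>>C[C:4](=O)[C@@H:3]1[C:2](C)=[CH:6][CH:9]=[C:5]1C`: C4-C3 forms and C4-C2 breaks. C4 is the carbonyl carbon of the acetyl group, and in the reactant it is bonded to C2, the ring carbon that also carries a methyl group. C3 is the ring carbon joined directly to C2 and carrying a hydrogen, so the acetyl group has to pass to the neighbouring atom of the five-membered ring. The drawing asks for changes inside the ring as well: C3-C5 drops to a single bond, C9-C6 drops to a single bond, C2-C6 rises to a double bond and C5-C9 rises to a double bond. The step drawn here, read from left to right, is a [1,5]-sigmatropic shift of an acyl group around a cyclopentadiene ring.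

A drawing carries no energy, and a careful reader has to ask for what is missing. How high does the saddle point stand above the reactant? How far does that height depend on the level of theory? What separates the two sides? The saddle point and the minima on both sides were optimised at B3LYP-D3(BJ)/def2-SVP for the gas phase, and every other level here is a single point on those geometries. One convention is needed before any number: barriers are counted from the reactant at its lowest located minimum; unless something else is named they are given in electronic energy, in the gas phase, at B3LYP-D3(BJ)/def2-SVP.

The shifts come ahead of the barriers, and the opening check is the level that shares its functional's name with the level of the geometry. In electronic energy in the gas phase, the change from B3LYP-D3(BJ)/def2-SVP to B3LYP/6-31G(d)//B3LYP-D3(BJ)/def2-SVP moves the barrier, counted from the reactant at its lowest located minimum, by 0.0 kcal/mol, which counts as about the same (this shift includes the effect of dropping the dispersion correction). What happens under a second functional, with each of its two basis sets? In electronic energy in the gas phase, the change from B3LYP-D3(BJ)/def2-SVP to M06-2X/6-31G(d)//B3LYP-D3(BJ)/def2-SVP raises the barrier, counted from the reactant at its lowest located minimum, by 1.7 kcal/mol. In electronic energy in the gas phase, the change from B3LYP-D3(BJ)/def2-SVP to M06-2X/def2-TZVP//B3LYP-D3(BJ)/def2-SVP raises the barrier, counted from the reactant at its lowest located minimum, by 1.8 kcal/mol. And under a third functional? In electronic energy in the gas phase, the change from B3LYP-D3(BJ)/def2-SVP to PBE0-D3(BJ)/def2-TZVP//B3LYP-D3(BJ)/def2-SVP moves the barrier, counted from the reactant at its lowest located minimum, by 0.6 kcal/mol, which counts as about the same.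

A shift alone names no height, and the barriers themselves still have to be stated. Where does the saddle point stand at each level? With the saddle point and the minima on both sides kept as optimised at B3LYP-D3(BJ)/def2-SVP, the barrier in electronic energy above the reactant at its lowest located minimum in the gas phase comes to 26.7 kcal/mol at B3LYP-D3(BJ)/def2-SVP, 26.7 kcal/mol at B3LYP/6-31G(d), 28.4 kcal/mol at M06-2X/6-31G(d), 28.5 kcal/mol at M06-2X/def2-TZVP and 26.1 kcal/mol at PBE0-D3(BJ)/def2-TZVP.

One question remains: what separates the two sides once each has relaxed? The calculation finds a reaction energy in electronic energy between the separate, relaxed molecules of the two sides at B3LYP-D3(BJ)/def2-SVP in the gas phase that comes to -3.0 kcal/mol. Next to it stands a reaction energy in electronic energy between the separate, relaxed molecules of the two sides at B3LYP/6-31G(d)//B3LYP-D3(BJ)/def2-SVP in the gas phase that comes to -3.1 kcal/mol. Then comes a reaction energy in electronic energy between the separate, relaxed molecules of the two sides at M06-2X/6-31G(d)//B3LYP-D3(BJ)/def2-SVP in the gas phase that comes to -2.2 kcal/mol, and after it a reaction energy in electronic energy between the separate, relaxed molecules of the two sides at M06-2X/def2-TZVP//B3LYP-D3(BJ)/def2-SVP in the gas phase that comes to -2.3 kcal/mol. The remaining single point brings a reaction energy in electronic energy between the separate, relaxed molecules of the two sides at PBE0-D3(BJ)/def2-TZVP//B3LYP-D3(BJ)/def2-SVP in the gas phase that comes to -3.1 kcal/mol.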